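A forecaster was shown the structures, the bonds that change, the level and the medium of the calculation. What it could not see was any energy, any length or any bond order. The reaction it saw was `CC[C:6](=[CH2:3])[O:2][B:8](C)C.[CH2:9]=[O:4]>>CC[C:6]([CH2:3][CH2:9][O:4][B:8](C)C)=[O:2]`. The step drawn here, read from left to right, is an aldol addition of a boron enolate to an aldehyde over a ring of six in which boron passes from the enolate's oxygen to the aldehyde's. Partner A is `[CH2:3]=[C:6](CC)[O:2][B:8](C)C`, which bears O2, C3, C6 and B8, and partner B is `[CH2:9]=[O:4]`, which bears O4 and C9. Two bonds form, C3-C9 and B8-O4, and one breaks, O2-B8. In the drawing C3-C6 drops to a single bond, O4-C9 drops to a single bond, and C6-O2 rises to a double bond.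

The forecaster reasoned that a Lewis acidic boron with its two methyl groups would bind O4 and leave C9 open to attack by C3. It judged that formaldehyde would be an easy target at C9. It guessed a value for the barrier on those grounds. With a good nucleophile and a Lewis acidic boron, the transition state should come before much reorganisation. The forecaster concluded that it would be early. The carbon-carbon bond should still be long there, and the bond from B8 to O4 should be only partly made. O2-B8 should be stretched only slightly. Coordination of the aldehyde was expected to come first and drive the carbon-carbon bond, which would keep boron fairly close to O4. The forecaster guessed a length for B8-O4 and for O2-B8 on that reasoning.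

What has to be known first is where the atoms stand at the saddle point. The ring of reacting atoms at the transition state has six members and lies as a chair. How close has boron come to the aldehyde's oxygen? For scale, the finished bond stands as B8-O4 at 1.37 Å at the product end of the path. The optimised structure has B8-O4 at 1.70 Å at the transition state. The forecast of 1.65 Å for B8-O4 was 0.05 Å too short, which counts as a hit.

And how much of its hold on the enolate's oxygen has boron given up? The path starts from O2-B8 at 1.38 Å at the reactant end of the path, and the optimised structure has O2-B8 at 1.47 Å at the transition state. The forecast of 1.46 Å for O2-B8 was 0.01 Å too short, which counts as a hit. Side by side, O2-B8 at the transition state, 1.47 Å, is shorter than B8-O4, 1.70 Å. At the carbon end, the structure shows C3-C9 at 2.69 Å at the transition state, beside C3-C9 at 1.52 Å at the product end of the path.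

One further measure enters here: by bond order is meant the Wiberg bond order in the IAO basis, by charge the IAO charge, at B3LYP-D3(BJ)/def2-SVP. What do the two forming bonds carry at the saddle point? In the calculation, the bond order of B8-O4 at the transition state, 0.54, is larger than that of C3-C9, 0.13. The breaking bond stands at a bond order of 0.87 for O2-B8 at the transition state. Along the carbon and oxygen frame, the structure has a bond order of 1.16 for C6-O2, a bond order of 1.66 for C3-C6 and a bond order of 1.70 for O4-C9.

How far has each bond moved from its start toward its end? C3-C9 has made 12% of its change in bond order, B8-O4 has made 42% of its change in bond order, and O2-B8 has made 25% of its change in bond order. At the transition state, B8-O4 is further along than C3-C9. On average the three forming and breaking bonds stand at 26% of their change in bond order at the transition state. The blind forecast that the transition state would be early holds: the transition state is early.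

What, then, does reaching this point cost? Energies are given in electronic energy at ωB97M-V/def2-TZVP//B3LYP-D3(BJ)/def2-SVP in the gas phase, unless something else is named, and a barrier is counted from the separated molecules. The first item is the deformation of each partner: the electronic distortion energy of partner A at B3LYP-D3(BJ)/def2-SVP in the gas phase, 21.7 kcal/mol, is larger than that of partner B, 1.6 kcal/mol. Set against it stands an electronic interaction energy of -26.6 kcal/mol between the two distorted partners at the transition state at B3LYP-D3(BJ)/def2-SVP in the gas phase. Which pair of orbitals lies closer? The gap from the HOMO of partner B to the LUMO of partner A at B3LYP-D3(BJ)/def2-SVP, 7.7 eV, is larger than the gap from the HOMO of partner A to the LUMO of partner B at B3LYP-D3(BJ)/def2-SVP, 5.4 eV.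

Two heights remain to be asked for, and first the step as a whole. It comes with a -35.8 kcal/mol reaction energy in electronic energy between the separate, relaxed molecules of the two sides at ωB97M-V/def2-TZVP//B3LYP-D3(BJ)/def2-SVP in the gas phase. The climb from the complex comes out as a barrier of 5.2 kcal/mol in electronic energy above the complex of the two partners at ωB97M-V/def2-TZVP//B3LYP-D3(BJ)/def2-SVP in the gas phase. From the separated molecules, the calculation has a barrier of 0.1 kcal/mol in electronic energy above the separated molecules at ωB97M-V/def2-TZVP//B3LYP-D3(BJ)/def2-SVP in the gas phase. The blind forecast of 7.0 kcal/mol for the barrier in electronic energy above the separated molecules at ωB97M-V/def2-TZVP//B3LYP-D3(BJ)/def2-SVP in the gas phase was 6.9 kcal/mol too high.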